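`CC(C)O[C-:1]([CH:4]=[CH2:9])[N+:2]#[C:6]C`

The bond I have to make is C6-C9, in `CC(C)O[C-:1]([CH:4]=[CH2:9])[N+:2]#[C:6]C>>CC(C)O[C:1]1=[CH:4][CH2:9][C:6](C)=[N:2]1`. I find no bond that breaks outright. C1-C4 rises to a double bond, C4-C9 drops to a single bond, and N2-C6 drops from a triple to a double bond. C1 carries the formal negative charge and N2 the formal positive one. The isopropoxy group stands on C1 and the methyl group on C6. C9 is the methylene end of the vinyl group. The drawn product has no formal charges. I count five atoms in its ring. The step drawn here, read from left to right, is a 1,5-electrocyclisation of a C-vinyl nitrile ylide.

Now I turn to the barrier. How high is it? From which point do I count it? What does another level give on the same geometries? What does a continuum medium do to it?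

The level is ωB97M-V/def2-TZVP//B3LYP-D3(BJ)/def2-SVP in the gas phase and the energies are given in electronic energy, unless something else is named; a barrier is counted from the reactant at its lowest located minimum. Computed that way, the step has a barrier in electronic energy above the reactant at its lowest located minimum at ωB97M-V/def2-TZVP//B3LYP-D3(BJ)/def2-SVP in the gas phase that comes to 8.3 kcal/mol. I can also count from the minimum at the reactant end of the path, a starting point of its own. From there I write down a barrier in electronic energy above the minimum at the reactant end of the path at ωB97M-V/def2-TZVP//B3LYP-D3(BJ)/def2-SVP in the gas phase that comes to 7.6 kcal/mol.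

Next I hold the structures still and swap the level. In the calculation, keeping the structures of the saddle point and of the minima on both sides as B3LYP-D3(BJ)/def2-SVP gave them, the barrier in electronic energy above the reactant at its lowest located minimum in the gas phase is 10.3 kcal/mol at B3LYP-D3(BJ)/def2-SVP, 10.2 kcal/mol at B3LYP/6-31G(d), 10.5 kcal/mol at M06-2X/6-311+G(d,p), 11.0 kcal/mol at M06-2X/def2-TZVP and 8.3 kcal/mol at ωB97M-V/def2-TZVP. Now I take the shifts against the geometry's own level, one at a time. To begin, in electronic energy in the gas phase, the change from B3LYP-D3(BJ)/def2-SVP to B3LYP/6-31G(d)//B3LYP-D3(BJ)/def2-SVP moves the barrier, counted from the reactant at its lowest located minimum, by 0.1 kcal/mol, which counts as about the same. Then, in electronic energy in the gas phase, the change from B3LYP-D3(BJ)/def2-SVP to M06-2X/6-311+G(d,p)//B3LYP-D3(BJ)/def2-SVP moves the barrier, counted from the reactant at its lowest located minimum, by 0.2 kcal/mol, which counts as about the same. Finally, in electronic energy in the gas phase, the change from B3LYP-D3(BJ)/def2-SVP to M06-2X/def2-TZVP//B3LYP-D3(BJ)/def2-SVP moves the barrier, counted from the reactant at its lowest located minimum, by 0.7 kcal/mol, which counts as about the same.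

The medium comes next. I write the four shifts down in turn. To begin, going from the gas phase to a conductor-like polarizable continuum model of acetonitrile at B3LYP-D3(BJ)/def2-SVP, in electronic energy, moves the barrier, counted from the reactant at its lowest located minimum, by 0.4 kcal/mol, which counts as about the same. Alongside it, going from the gas phase to the SMD (solvation model based on density) continuum model of acetonitrile at B3LYP-D3(BJ)/def2-SVP, in electronic energy, moves the barrier, counted from the reactant at its lowest located minimum, by 0.4 kcal/mol, which counts as about the same. Then, going from the gas phase to a conductor-like polarizable continuum model of toluene at B3LYP-D3(BJ)/def2-SVP, in electronic energy, moves the barrier, counted from the reactant at its lowest located minimum, by 0.2 kcal/mol, which counts as about the same. Finally, going from the gas phase to the SMD (solvation model based on density) continuum model of toluene at B3LYP-D3(BJ)/def2-SVP, in electronic energy, moves the barrier, counted from the reactant at its lowest located minimum, by 0.0 kcal/mol, which counts as about the same.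

Where does the step lead? I go to the product end of the path. The step shows a reaction energy of -46.3 kcal/mol in electronic energy between the minima at the two ends of the path at B3LYP-D3(BJ)/def2-SVP in the gas phase. The path ends on a reaction energy of -53.4 kcal/mol in electronic energy between the minima at the two ends of the path at ωB97M-V/def2-TZVP//B3LYP-D3(BJ)/def2-SVP in the gas phase.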